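`CC[C:2]#[N+:5][CH2-:1].CO[C@@H](C)[CH:7]=[O:4]`

Two bonds have to be made, C2-C7 and C1-O4, in this reaction: `CC[C:2]#[N+:5][CH2-:1].CO[C@@H](C)[CH:7]=[O:4]>>CC[C:2]1=[N:5][CH2:1][O:4][C@@H:7]1[C@H](C)OC`. As drawn, from left to right, this step is a 1,3-dipolar cycloaddition of a nitrile ylide to a carbonyl group. On the left stand two molecules. One is `[CH2-:1][N+:5]#[C:2]CC`, the nitrile ylide: a chain of C1, N5 and C2, with a formal negative charge on the methylene carbon C1, a formal positive charge on N5, a triple bond from N5 to C2, and an ethyl group on C2. The other, `CO[C@@H](C)[CH:7]=[O:4]`, is an aldehyde with a methoxy group on the carbon next to the carbonyl group; that carbon also carries a methyl group and is a stereocentre. The aldehyde carbon C7 carries one hydrogen and is double-bonded to O4. On the right stands one molecule, `CC[C:2]1=[N:5][CH2:1][O:4][C@@H:7]1[C@H](C)OC`, a neutral five-membered ring of C2, N5, C1, O4 and C7. In that ring, O4 sits between C1 and C7, and N5 sits between C1 and C2. C7-O4 drops to a single bond. The triple bond at N5 is drawn as a double bond in the product, and both formal charges are gone. C7 is now a stereocentre too. All energies are electronic energies in the gas phase; a reaction energy is the difference between the separate, relaxed molecules of the two sides; the geometries come from B3LYP-D3(BJ)/def2-SVP and stay the same at both levels. This step's reaction energy reads -60.4 kcal/mol at B3LYP-D3(BJ)/def2-SVP and -65.9 kcal/mol at ωB97M-V/def2-TZVP: the reaction energy shifts by -5.5 kcal/mol. Among the 51 steps counted for this class, the shift has its median at -6.0 kcal/mol; -6.5 kcal/mol to -5.2 kcal/mol holds eight of ten; this step is among those counted and lies inside that span. As to a further step of the class, the reaction energy at ωB97M-V/def2-TZVP is estimated as the one at B3LYP-D3(BJ)/def2-SVP less 6.0 kcal/mol; the margin is 0.8 kcal/mol, that span's farthest reach from its median; the margin is on the shift between the two levels alone, not on how accurate either level is. This step by the rule: -60.4 kcal/mol less 6.0 kcal/mol comes to -66.4 kcal/mol; at ωB97M-V/def2-TZVP the calculation gives -65.9 kcal/mol; the difference, 0.5 kcal/mol, is inside the margin.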